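Here are two starting structures on the board, `C1N=NN[CH:4]1[OH:7]` for the first reaction and `C=[CH:1][C:10](=O)[C:3](=C)[CH:5]=O` for the second reaction. Read the molecule of the first reaction with me. It holds one ring of five atoms, two carbons and three nitrogens. Walk round it from C4: you meet a nitrogen that carries a hydrogen, then a second nitrogen, a double bond to a third nitrogen, and a methylene carbon that closes the ring back onto C4. C4 also carries the hydrogen H4 and a hydroxy group, whose oxygen is O7 and whose hydrogen is H7. Count the bonds to hydrogen on this drawing and you reach five: two on the methylene carbon, one on the ring nitrogen, and then H4 and H7.

Now the molecule of the second reaction. You see no ring here, just an open chain of five carbons with one branch. A vinyl group stands at one end of the chain, and C1 is the carbon of that group bonded to C10. C10 is a ketone carbon with a double bond to oxygen, and it is bonded in turn to C3. C3 carries the branch, a methylene group held by a double bond. The chain ends at C5, a formyl carbon with one hydrogen and a double bond to oxygen. You are looking at two carbonyl groups and two carbon-carbon double bonds in one molecule, with six bonds to hydrogen: three on the vinyl group, two on the methylene group and one on C5.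

What happens to the ring compound? Here is the whole change as drawn: `C1N=NN[CH:4]1[OH:7]>>C1N=NN[C:4]1=[O:7].[H][H]`. Two bonds break. C4-H4 breaks at the ring carbon, and O7-H7 breaks at the hydroxy oxygen. One bond forms: H7-H4 is new, and the two hydrogens leave as a molecule of dihydrogen, `[H][H]`. C4-O7 rises to a double bond. The ring that remains is `C1N=NN[C:4]1=[O:7]`: still five atoms, the same two carbons and three nitrogens, now with a carbonyl group at C4 right beside the nitrogen that carries a hydrogen. C4 begins with four neighbours and ends with three: that nitrogen, the methylene carbon and O7. O7 begins with two neighbours and ends with one. The double bond between the two nitrogens and the methylene carbon look the same on both sides of the arrow. At the transition state the reacting atoms form a ring of four atoms: C4, O7, H7 and H4. Of these four, H7 and H4 end in one product, and C4 and O7 in the other.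

And the open chain? Its whole change as drawn is `C=[CH:1][C:10](=O)[C:3](=C)[CH:5]=O>>C=[C:3]=[C:10]=O.C=[CH:1][CH:5]=O`. Two bonds break here too. C10-C1 breaks, and the vinyl group comes away from the ketone carbon. C3-C5 breaks, and the formyl carbon comes away from C3. One bond forms: C5-C1 is the new bond, and the vinyl group now sits on the formyl carbon. The result is `C=[CH:1][CH:5]=O`, an aldehyde that bears a vinyl group. C10-C3 rises to a double bond. What is left of the chain is `C=[C:3]=[C:10]=O`, three carbons and one oxygen joined by three double bonds in a row. C1 and C5 each keep three neighbours, with a new partner in each case. C10 and C3 each begin with three neighbours and end with two. Here too the reacting atoms form a ring of four atoms at the transition state: C1, C10, C3 and C5. Of these four, C1 and C5 end in one product, and C3 and C10 in the other. Every bond to hydrogen in the molecule reappears on the right of the arrow, in one product or the other.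

Lay the two accounts next to each other. Each drawing shows two bonds that break, one that forms, and one single bond that becomes a double bond. The molecules themselves are another matter: a ring with three nitrogens on one side, an open chain of carbon and oxygen on the other. In the first reaction the new double bond joins carbon to oxygen, and in the second reaction it joins carbon to carbon. In the first reaction the ring survives and one product carries every heavy atom; in the second reaction the six carbons split three and three. The atoms of the four-membered ring also differ: two hydrogens and two heavy atoms in the first reaction, four carbons in the second reaction. Side by side, one or more of the bonds that form or break in the first reaction end at a hydrogen atom, in the second reaction none does; both start from one molecule and end as more than one; the two are paired because their electronic barriers lie within 5.0 kcal/mol, their heavy atoms within three, they share no molecule and are not of one class.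

Keep both drawings in view, the five-membered ring and the open chain. Each barrier is counted from the minimum at the reactant end of the path; all stand at ωB97M-V/def2-TZVP on geometries from B3LYP-D3(BJ)/def2-SVP in the gas phase. A frequency calculation at B3LYP-D3(BJ)/def2-SVP gives the zero-point and thermal terms; the temperature is 298.15 K. Start with the ring that sheds dihydrogen. From electronic energy to free energy, the first reaction's barrier in kcal/mol reads 82.8 (electronic energy), 75.7 (zero-point energy added), 75.7 (enthalpy), 75.8 (free energy, harmonic, 1 atm), 75.8 (free energy, low modes after Grimme, 1 M). From electronic energy to free energy, the second reaction's barrier in kcal/mol reads 80.4 (electronic energy), 77.6 (zero-point energy added), 77.4 (enthalpy), 78.7 (free energy, harmonic, 1 atm), 78.1 (free energy, low modes after Grimme, 1 M). Look once more at the left-hand sides of the two arrows. Moving the standard state from 1 atm to 1 M leaves both free-energy barriers as they are: in each reaction one species goes in and one saddle point comes out. The low modes' treatment after Grimme moves the first reaction's barrier by 0.0 and the second's by -0.6 kcal/mol in the last step, apart from the standard state.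

The first reaction's barrier is the higher by 2.4 kcal/mol in electronic energy and the lower by 2.3 kcal/mol in free energy (low modes after Grimme, 1 M): the two have changed places. Step by step, the first reaction's barrier less the second's changes by -4.3 with zero-point energy, by +0.2 on the way to enthalpy, by -1.2 on the way to free energy and by +0.6 kcal/mol in the last step: together -4.7 kcal/mol, from +2.4 kcal/mol in electronic energy to -2.3 kcal/mol in free energy (low modes after Grimme, 1 M); a plus raises the first reaction's barrier against the second's. No other step moves the gap as far as zero-point energy does; in 81 of every 100 pairs of this kind (a hydrogen at the changing bonds in one reaction alone; both from one molecule to more than one) drawn as this one is, computed alike, in which one step leads at all, the same step leads; what zero-point energy gives, the last step takes back in part. Zero-point energy shifts the first reaction's barrier by -7.1 and the second reaction's by -2.8 kcal/mol; 4.3 kcal/mol lies between the two steps, and the lower one is the first reaction's.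

C4-H4 joins H4 to the ring carbon that also carries the hydroxy group, between the ring nitrogen and the methylene carbon. The first reaction has five modes above 2,500 cm-1 in the reactant and three at the saddle point; the second has six and six; in both the first count equals the number of bonds to hydrogen atoms; C4-H4 and O7-H7, the two bonds to hydrogen that break in the first reaction, stand beside two such modes that are missing at its saddle point; the second reaction has no bond to hydrogen that breaks and keeps every such mode. Across the two drawings, with the bonds to hydrogen on one side and everything else on the other, the modes above 2,500 cm-1 move the first reaction's barrier by -9.8 and the second's by -0.5 kcal/mol: the first reaction's part is the lower by 9.3 kcal/mol; all other modes together move the first's by +2.7 and the second's by -2.3 kcal/mol. Our pair carries a hydrogen at the changing bonds of the first reaction, and the zero-point step is the lower where a hydrogen is among the atoms whose bonds form or break, as in 82 of 100 pairs of this kind; here every pair of the kind is counted, whichever step leads, and only the two zero-point steps are compared. The modes above 2,500 cm-1 are the stretches of the bonds to hydrogen; in the first reaction the two bonds to hydrogen that break have no such stretch at the saddle point, and these stretches' zero-point energy comes off the barrier; of the 9.3 kcal/mol that the modes above 2,500 cm-1 put between the two zero-point steps, all other modes together take back 5.0 kcal/mol.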